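`COC(OC)[C@H:1]1[O:5][C:6](=O)[C:9]1(C)C`

What sits on the reacting atoms? The reactant is built on a four-membered lactone ring. C1 bears one hydrogen and a carbon with two methoxy groups. C9 bears two methyl groups. C6 is the carbonyl carbon, and O5 joins it to C1. The step as drawn is `COC(OC)[C@H:1]1[O:5][C:6](=O)[C:9]1(C)C>>COC(OC)[CH:1]=[C:9](C)C.O=[C:6]=[O:5]`.

As drawn, from left to right, this step is a loss of carbon dioxide from a beta-lactone ([2+2] cycloreversion to an alkene).

Which bonds change? Two bonds break, C9-C6 and C1-O5. C9-C1 and O5-C6 each rise to a double bond.

What should the step cost, and what should it release? The forecaster reasoned that the two methyl groups on C9 should lower the climb. It expected the carbon with two methoxy groups to give weak support to cationic character at C1. The forecaster argued that opening the ring should help the step along. It concluded that the step should release energy, since the ring opens, carbon dioxide leaves and a new carbon-carbon pi bond appears.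

How high is the barrier? Barriers are counted from the reactant at its lowest located minimum; unless something else is named they are given in electronic energy, in the gas phase, at ωB97M-V/def2-TZVP//B3LYP-D3(BJ)/def2-SVP. For this saddle point the calculation arrives at a 45.7 kcal/mol barrier in electronic energy above the reactant at its lowest located minimum at ωB97M-V/def2-TZVP//B3LYP-D3(BJ)/def2-SVP in the gas phase. For the climb, the blind forecast of 37.0 kcal/mol for the barrier in electronic energy above the reactant at its lowest located minimum at ωB97M-V/def2-TZVP//B3LYP-D3(BJ)/def2-SVP in the gas phase came out 8.7 kcal/mol too low.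

Does the starting point of the count matter? The minimum at the reactant end of the path is a starting point of its own, and from there the calculation has a 45.0 kcal/mol barrier in electronic energy above the minimum at the reactant end of the path at ωB97M-V/def2-TZVP//B3LYP-D3(BJ)/def2-SVP in the gas phase.

What do other levels of theory give on the same geometries? With the saddle point and the minima on both sides kept as optimised at B3LYP-D3(BJ)/def2-SVP, the barrier in electronic energy above the reactant at its lowest located minimum in the gas phase comes to 40.3 kcal/mol at B3LYP-D3(BJ)/def2-SVP, 45.8 kcal/mol at M06-2X/6-311+G(d,p), 45.1 kcal/mol at ωB97X-D/6-311+G(d,p), 45.8 kcal/mol at ωB97X-D/def2-TZVP and 45.7 kcal/mol at ωB97M-V/def2-TZVP. One shift runs as follows: in electronic energy in the gas phase, the change from B3LYP-D3(BJ)/def2-SVP to M06-2X/6-311+G(d,p)//B3LYP-D3(BJ)/def2-SVP raises the barrier, counted from the reactant at its lowest located minimum, by 5.5 kcal/mol. Next, in electronic energy in the gas phase, the change from B3LYP-D3(BJ)/def2-SVP to ωB97X-D/6-311+G(d,p)//B3LYP-D3(BJ)/def2-SVP raises the barrier, counted from the reactant at its lowest located minimum, by 4.8 kcal/mol. Finally, in electronic energy in the gas phase, the change from B3LYP-D3(BJ)/def2-SVP to ωB97X-D/def2-TZVP//B3LYP-D3(BJ)/def2-SVP raises the barrier, counted from the reactant at its lowest located minimum, by 5.5 kcal/mol.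

Where does the step lead? The path ends with a reaction energy in electronic energy between the minima at the two ends of the path at ωB97M-V/def2-TZVP//B3LYP-D3(BJ)/def2-SVP in the gas phase that comes to -13.2 kcal/mol. The step also has a reaction energy in electronic energy between the minima at the two ends of the path at B3LYP-D3(BJ)/def2-SVP in the gas phase that comes to -15.6 kcal/mol. The molecules show a reaction energy in electronic energy between the separate, relaxed molecules of the two sides at ωB97M-V/def2-TZVP//B3LYP-D3(BJ)/def2-SVP in the gas phase that comes to -6.5 kcal/mol. The blind forecast of -15.0 kcal/mol for the reaction energy in electronic energy between the separate, relaxed molecules of the two sides at ωB97M-V/def2-TZVP//B3LYP-D3(BJ)/def2-SVP in the gas phase came out 8.5 kcal/mol too low.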